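`O=c1o[cH:6][cH:4][cH:5][c:7]1Cl.c1ccc([C:3]#[CH:1])nc1`

What happens, bond by bond, when this pyrone meets this alkyne?

Let us start with the bonds. Two have to be made, C7-C3 and C6-C1, and none has to be broken outright. Written with labels on the reacting atoms, the step is `O=c1o[cH:6][cH:4][cH:5][c:7]1Cl.c1ccc([C:3]#[CH:1])nc1>>O=C1O[C@H:6]2[CH:4]=[CH:5][C@:7]1(Cl)[C:3](c1ccccn1)=[CH:1]2`. As drawn, from left to right, this step is a Diels-Alder reaction of a 2-pyrone with an alkyne.

Take the two molecules in turn. In `O=c1o[cH:6][cH:4][cH:5][c:7]1Cl` the ring runs from C6, which is bonded to the ring oxygen, through C4 and C5 to C7, which carries the chlorine and is bonded to the carbonyl carbon. In `c1ccc([C:3]#[CH:1])nc1` C3 carries the pyridine ring, attached through the carbon next to the nitrogen, and C1 is the terminal carbon with its hydrogen. So the two ends of the four-carbon stretch of the pyrone meet the two ends of the triple bond: the carbon with the chlorine meets the carbon with the pyridine ring, and the carbon next to the ring oxygen meets the terminal carbon.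

The drawing also asks for changes in bonds that stay in place. In the product, `O=C1O[C@H:6]2[CH:4]=[CH:5][C@:7]1(Cl)[C:3](c1ccccn1)=[CH:1]2`, C5-C4 is a double bond, C7-C5 and C4-C6 are single bonds, and C3-C1 is a double bond where the alkyne had a triple bond. The chlorine stays on C7, and the carbonyl group and the ring oxygen now form a bridge between C7 and C6.

Before we walk along the path, a word on the numbers: barriers are counted from the complex of the two partners; unless something else is named they are given in electronic energy, in the gas phase, at B3LYP-D3(BJ)/def2-SVP. Likewise, by bond order is meant the Wiberg bond order in the IAO basis, by charge the IAO charge. The path has a single stage.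

Where does the transition state lie? The transition state lies at 29% of the stretch of the path in which the bonds change. Look there at C6 and C7, the two pyrone carbons that receive the new bonds: 29% into the stretch of the path in which the bonds change, the electronic energy at B3LYP-D3(BJ)/def2-SVP in the gas phase stands at 21.8 kcal/mol above the complex of the two partners; C7-C3 is 2.71 Å long (bond order 0.16), C6-C1 is 1.94 Å long (0.49). In the calculation the climb comes out as a 21.8 kcal/mol barrier in electronic energy above the complex of the two partners at B3LYP-D3(BJ)/def2-SVP in the gas phase. As a second figure for the same climb, the calculation offers a 26.6 kcal/mol barrier in electronic energy above the complex of the two partners at ωB97M-V/def2-TZVP//B3LYP-D3(BJ)/def2-SVP in the gas phase.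

How far have the two forming bonds come at this saddle point? The two forming bonds have made 32% of their change in bond order at the transition state, on average: by that measure (under 40% early, over 60% late) it is early; where it lies on the way, in per cent of the stretch, is another measure.

Do C7-C3 and C6-C1 change together or one after the other? Along the path C7-C3 lags behind C6-C1. In figures, C6-C1 is half changed at 29% of the stretch of the path in which the bonds change, and C7-C3 is half changed at 65% of that stretch.

Now look at C7 and C3, and at the bond between them: 75% into the stretch of the path in which the bonds change, the electronic energy at B3LYP-D3(BJ)/def2-SVP in the gas phase stands at 3.6 kcal/mol above the complex of the two partners; C7-C3 is 2.04 Å long (bond order 0.61), C6-C1 is 1.55 Å long (0.94). At 75% of that stretch the path is not yet at its end: the energy there lies 30.4 kcal/mol above the minimum at the product end of the path. The calculation gives a reaction energy in electronic energy between the minima at the two ends of the path at B3LYP-D3(BJ)/def2-SVP in the gas phase that comes to -26.8 kcal/mol.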